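How far apart do two kinds of calculation put the barrier of this ring step, and what do I allow for on a next step of its kind?

Start with the drawing, `C=C1C(C)=[C:8](C)[O:1][NH:9]1>>C=C1C(C)=[C:8](C)[N@H+:9]1[O-:1]`: C8 bears a methyl group and a double bond to a ring carbon that bears a second methyl group, and N9 bears a hydrogen. What changes in this step is this: a carbon-nitrogen bond forms and a carbon-oxygen bond breaks; the class of this step holds steps that start from one molecule, taken from two public data sets and computed anew, that share one pattern of such changes with it. Membership goes by the changing bonds and by which of them share an atom, not by what else the molecule bears; the largest member has 10 non-hydrogen atoms.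

The reactant is a neutral ring of five atoms: N9, O1, C8, the ring carbon with the second methyl group, and the ring carbon with the exocyclic methylene group. O1 is the link between C8 and N9, with a single bond to each of them. In this step C8-O1 breaks and N9-C8 forms, and C8 changes its partner from oxygen to nitrogen. The new bond closes a ring of four atoms, made up of N9, C8 and the two ring carbons. O1 now stands outside that ring, bonded to N9 alone, and it bears a formal negative charge. N9 now has four bonds, to C8, O1, its hydrogen and the ring carbon with the methylene group, and it bears a formal positive charge.

Both barriers are electronic energies in the gas phase, counted from the minimum at the reactant end of the path, on geometries from B3LYP-D3(BJ)/def2-SVP. At B3LYP-D3(BJ)/def2-SVP this step's barrier is 89.7 kcal/mol, at ωB97M-V/def2-TZVP 88.0 kcal/mol: a move by -1.7 kcal/mol. The 120 steps of its class computed alike show -0.6 kcal/mol in the median for that change, eight of ten between -2.1 kcal/mol and +3.6 kcal/mol: this step lies inside that span. The class moves by -0.6 kcal/mol in the median, by less than its allowance; on a single step the median may help or not; for a next step computed alike expect the barrier at ωB97M-V/def2-TZVP within 4.2 kcal/mol of its barrier at B3LYP-D3(BJ)/def2-SVP plus the class's median: eight of ten or more of the counted steps lay inside. With nothing added this step's barriers at B3LYP-D3(BJ)/def2-SVP and at ωB97M-V/def2-TZVP lie 1.7 kcal/mol apart; the class's median added gives a sum of 89.1 kcal/mol, 1.1 kcal/mol away: within the allowance. The 120 steps counted include this step.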